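`CC/[N:1]=[N+:9](/C)[O-:7].[CH:3]#[CH:5]`

A: How much does the barrier of this ring closure differ from one level of theory to the next?

B: Begin with the bonds. Two bonds have to form, N1-C3 and O7-C5. N1-N9 drops to a single bond, and C3-C5 goes from the triple bond as drawn to a double bond. In `CC/[N:1]=[N+:9](/C)[O-:7]`, N1 carries the ethyl group and N9 carries the methyl group and O7, while `[CH:3]#[CH:5]` offers C3 and C5. The product `CC[N:1]1[CH:3]=[CH:5][O:7][N:9]1C` holds a ring of five atoms: N1, N9, O7, C5 and C3.

The saddle point and the minima on both sides were optimised once, at B3LYP-D3(BJ)/def2-SVP, and each other level is a single point on those geometries. Two questions are open. How high is the barrier at each level? How large is the reaction energy at each level?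

For the numbers, what follows is electronic energy at B3LYP-D3(BJ)/def2-SVP in the gas phase wherever nothing else is named, with each barrier counted from the separated molecules. On the geometry's own terms, the calculation finds a barrier in electronic energy above the separated molecules at B3LYP-D3(BJ)/def2-SVP in the gas phase that comes to 21.0 kcal/mol. For the whole step there is a reaction energy of -34.7 kcal/mol in electronic energy between the separate, relaxed molecules of the two sides at B3LYP-D3(BJ)/def2-SVP in the gas phase.

Now take the other levels one after another, starting with the two that keep the basis set of the optimisation. The first of them gives a barrier in electronic energy above the separated molecules at B3LYP/def2-SVP//B3LYP-D3(BJ)/def2-SVP in the gas phase that comes to 26.4 kcal/mol. The step itself comes out with a reaction energy of -29.9 kcal/mol in electronic energy between the separate, relaxed molecules of the two sides at B3LYP/def2-SVP//B3LYP-D3(BJ)/def2-SVP in the gas phase. In electronic energy in the gas phase, the change from B3LYP-D3(BJ)/def2-SVP to B3LYP/def2-SVP//B3LYP-D3(BJ)/def2-SVP raises the barrier, counted from the separated molecules, by 5.4 kcal/mol.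

The second of these two brings another functional. Here we have a barrier in electronic energy above the separated molecules at ωB97X-D/def2-SVP//B3LYP-D3(BJ)/def2-SVP in the gas phase that comes to 24.5 kcal/mol. Beside it stands a reaction energy of -38.4 kcal/mol in electronic energy between the separate, relaxed molecules of the two sides at ωB97X-D/def2-SVP//B3LYP-D3(BJ)/def2-SVP in the gas phase. As for the shift, in electronic energy in the gas phase, the change from B3LYP-D3(BJ)/def2-SVP to ωB97X-D/def2-SVP//B3LYP-D3(BJ)/def2-SVP raises the barrier, counted from the separated molecules, by 3.4 kcal/mol.

Next comes a level that departs from the optimisation in both functional and basis set. It yields a barrier in electronic energy above the separated molecules at PBE0-D3(BJ)/def2-TZVP//B3LYP-D3(BJ)/def2-SVP in the gas phase that comes to 23.1 kcal/mol. For the step there is a reaction energy of -36.6 kcal/mol in electronic energy between the separate, relaxed molecules of the two sides at PBE0-D3(BJ)/def2-TZVP//B3LYP-D3(BJ)/def2-SVP in the gas phase. In electronic energy in the gas phase, the change from B3LYP-D3(BJ)/def2-SVP to PBE0-D3(BJ)/def2-TZVP//B3LYP-D3(BJ)/def2-SVP raises the barrier, counted from the separated molecules, by 2.0 kcal/mol.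

One pair remains, two levels that share their functional, taken one basis set after the other. The calculation has a barrier in electronic energy above the separated molecules at M06-2X/6-31G(d)//B3LYP-D3(BJ)/def2-SVP in the gas phase that comes to 22.0 kcal/mol. With it comes a reaction energy of -40.5 kcal/mol in electronic energy between the separate, relaxed molecules of the two sides at M06-2X/6-31G(d)//B3LYP-D3(BJ)/def2-SVP in the gas phase. In electronic energy in the gas phase, the change from B3LYP-D3(BJ)/def2-SVP to M06-2X/6-31G(d)//B3LYP-D3(BJ)/def2-SVP moves the barrier, counted from the separated molecules, by 1.0 kcal/mol, which counts as about the same.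

The second of the pair brings a barrier in electronic energy above the separated molecules at M06-2X/def2-TZVP//B3LYP-D3(BJ)/def2-SVP in the gas phase that comes to 26.8 kcal/mol. The step there shows a reaction energy of -33.7 kcal/mol in electronic energy between the separate, relaxed molecules of the two sides at M06-2X/def2-TZVP//B3LYP-D3(BJ)/def2-SVP in the gas phase. Finally, in electronic energy in the gas phase, the change from B3LYP-D3(BJ)/def2-SVP to M06-2X/def2-TZVP//B3LYP-D3(BJ)/def2-SVP raises the barrier, counted from the separated molecules, by 5.8 kcal/mol.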